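Two bonds have to change in `C[Se@@:7](=[O:4])[CH2:8]/[CH:9]=[CH:2]/c1cccc([N+](=O)[O-])c1>>C[Se:7][O:4][C@@H:2](c1cccc([N+](=O)[O-])c1)[CH:9]=[CH2:8]`: C2-O4 forms and C8-Se7 breaks.

The step drawn here, read from left to right, is a [2,3]-sigmatropic rearrangement of an allylic sulfoxide or selenoxide (the Mislow-Evans type).

On the left, the selenium atom Se7 carries a methyl group, the oxygen O4 and the methylene carbon C8. C8 is joined to C9, and C9 is joined by a double bond to C2, which bears a benzene ring with a nitro group in a meta relation to the chain. On the right, O4 stands on C2 and is still bonded to Se7, which keeps its methyl group and has lost C8. C8 is now a terminal methylene on C9. C9-C8 rises to a double bond, C2-C9 drops to a single bond, and Se7-O4 drops to a single bond. The chain of C8, C9 and C2 keeps its three carbons, and the aryl ring stands on C2 on both sides. The left side has its stereocentre at Se7, the right side at C2. At the transition state the reacting atoms form a ring of five atoms: O4, Se7, C8, C9 and C2.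

To follow the path, two conventions come in. The level is B3LYP-D3(BJ)/def2-SVP in the gas phase and the energies are given in electronic energy, unless something else is named; a barrier is counted from the minimum at the reactant end of the path. Further, by bond order is meant the Wiberg bond order in the IAO basis.

The bonds to look at are C2-O4 and C8-Se7: at 24% of the stretch of the path in which the bonds change the electronic energy at B3LYP-D3(BJ)/def2-SVP in the gas phase is 4.7 kcal/mol above the minimum at the reactant end of the path, with C2-O4 at 2.48 Å (bond order 0.11), C8-Se7 at 2.21 Å (0.65).

O4 and C2 are the atoms of the new bond, C8 and Se7 the atoms of the old one. Where does the transition state lie? The transition state is reached at 53% of the stretch of the path in which the bonds change.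

How high is it? The climb comes out as an 8.2 kcal/mol barrier at B3LYP-D3(BJ)/def2-SVP in the gas phase, in electronic energy, above the minimum at the reactant end of the path. Beside it stands a 16.1 kcal/mol barrier at ωB97M-V/def2-TZVP//B3LYP-D3(BJ)/def2-SVP in the gas phase, in electronic energy, above the minimum at the reactant end of the path.

How far have the two bonds come at the transition state? The two forming and breaking bonds have made 43% of their change in bond order at the transition state, on average: by that measure (under 40% early, over 60% late) it is central; where it lies on the way, in per cent of the stretch, is another measure. The path runs in one stage.

Once more the atoms to look at are C2 and O4, then C8 and Se7: at 99% of the stretch of the path in which the bonds change the electronic energy at B3LYP-D3(BJ)/def2-SVP in the gas phase is 6.0 kcal/mol below the minimum at the reactant end of the path, with C2-O4 at 1.47 Å (bond order 0.89), C8-Se7 at 3.10 Å (0.03).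

At 99% of that stretch the path is not yet at its end: the energy there lies 7.4 kcal/mol above the minimum at the product end of the path. The step as a whole has a reaction energy of -13.4 kcal/mol at B3LYP-D3(BJ)/def2-SVP in the gas phase, in electronic energy, between the minima at the two ends of the path.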